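`C[N+:1](=[CH2:5])[C-:2](C1OCCO1)[CH:9]=[C:3](C)[CH3:6]`

H6-C5 has to form and H6-C6 has to break in `C[N+:1](=[CH2:5])[C-:2](C1OCCO1)[CH:9]=[C:3](C)[CH3:6]>>C[N:1]([CH3:5])/[C:2](C1OCCO1)=[CH:9]\[C:3](C)=[CH2:6]`.

As drawn, from left to right, this step is a [1,6] shift of hydrogen from a methyl group, cis to the dipole on the far carbon of the vinyl group, to the methylene end of a vinyl azomethine ylide, giving an N-methyl-1-aminodiene.

The molecule on the left is neutral overall but carries two formal charges, a plus on N1 and a minus on C2. N1 is joined to C5 by a double bond, and C5 carries two hydrogens. C2 bears a dioxolane ring. C9 links C2 to C3, and C3-C9 is drawn as a double bond. C3 carries two methyl groups, and the one with carbon C6 supplies H6. The molecule on the right carries no formal charges and is a diene with a dimethylamino group on C2. The former H6 is now bonded to C5, which makes C5 a methyl carbon, and C6 is left as a methylene end. N1-C5 drops to a single bond. C6-C3 rises to a double bond. C3-C9 drops to a single bond. C9-C2 rises to a double bond. As drawn, the product has N1 and C3 on the same side of C9-C2, with the dioxolane ring on the opposite side from C3.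

Everything here is at B3LYP-D3(BJ)/def2-SVP in the gas phase, the geometries and harmonic frequencies too; throughout this class one molecule becomes another; for both reaction energies the reactant side's energy is taken off the product side's: a difference between the reactant and the product, each at its lowest located minimum; free energies are for ideal gases at 298.15 K, each species at 1 atm; the entropy term of a correction is minus that temperature times the change of entropy, so a loss of entropy gives it a plus sign.

This step has an electronic reaction energy of -17.5 kcal/mol; in free energy it stands at -17.0 kcal/mol: a correction of +0.5 kcal/mol.

Over 17,607 computed steps of every class in which one molecule becomes another (up to 26 non-hydrogen atoms), the median of the corrections is +0.1 kcal/mol and four in five fall between -1.6 kcal/mol and +3.1 kcal/mol; for a step whose class is not counted, that gives the rule by the count of molecules: the electronic reaction energy as it stands, margin 3.0 kcal/mol.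

In this one class 127 steps are counted: median correction +1.4 kcal/mol, four fifths of them between +0.3 kcal/mol and +2.5 kcal/mol; the step told here stands inside that range.

The class's own rule puts the reaction energy in free energy of a further step of the class at its electronic reaction energy plus 1.4 kcal/mol, margin 1.1 kcal/mol, and at least four in five of the counted corrections lie that near the median; both margins are on the correction between the two kinds of energy, neither on the level's own error; 1.1 kcal/mol on a median correction of 1.4 kcal/mol: more than half: what the class adds for a further step is the direction of the correction more than a number.

Here the rule by the count of molecules leaves -17.5 kcal/mol as it stands, and the calculation gives -17.0 kcal/mol: a gap of 0.5 kcal/mol, inside that rule's margin of 3.0 kcal/mol.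

With the class's median instead, -17.5 kcal/mol plus 1.4 kcal/mol makes -16.1 kcal/mol, 0.9 kcal/mol away from the computed -17.0 kcal/mol, inside the class's margin of 1.1 kcal/mol; of the two the rule by the count of molecules lands nearer.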